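In `C[N+:3](C)([O-:9])[CH2:7][C:8]#[C:1]c1ccoc1>>C[N:3](C)[O:9][C:1](c1ccoc1)=[C:8]=[CH2:7]` the bond C1-O9 has to be made and the bond C7-N3 has to be broken. The step drawn here, read from left to right, is a [2,3] shift of propargylamine N-oxides to O-allenyl hydroxylamines. On the left O9 is attached to N3, which carries the positive formal charge and two methyl groups, while O9 carries the negative one. C7 is a methylene group joined to N3 and to C8, and C8 and C1 are the two carbons of the triple bond, with the furan ring on C1. On the right O9 stands on C1 and remains attached to N3, and C1, C8 and C7 make up an allene with a methylene end. C8-C7 rises to a double bond, and C1-C8 drops to a double bond.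

Where does the geometry come from? The saddle point and the minima on both sides were optimised at B3LYP-D3(BJ)/def2-SVP in gas phase, and each further level is a single point on those structures. How high is the barrier at the geometry's own level, and what reaction energy comes with it? Unless the sentence names something else, read every energy as electronic energy at B3LYP-D3(BJ)/def2-SVP in the gas phase and every barrier as measured from the reactant at its lowest located minimum. The calculation finds a barrier of 13.2 kcal/mol above the reactant at its lowest located minimum, in electronic energy at B3LYP-D3(BJ)/def2-SVP in the gas phase. The step as a whole carries a -18.8 kcal/mol reaction energy between the reactant and the product, each at its lowest located minimum, in electronic energy at B3LYP-D3(BJ)/def2-SVP in the gas phase.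

What does the barrier come to when the basis set alone is exchanged? Single points with the new basis set yield a barrier of 14.2 kcal/mol above the reactant at its lowest located minimum, in electronic energy at B3LYP-D3(BJ)/6-31G(d)//B3LYP-D3(BJ)/def2-SVP in the gas phase. Beside it stands a -17.1 kcal/mol reaction energy between the reactant and the product, each at its lowest located minimum, in electronic energy at B3LYP-D3(BJ)/6-31G(d)//B3LYP-D3(BJ)/def2-SVP in the gas phase.

What remains when the dispersion term is removed from that level? These single points yield a barrier of 15.5 kcal/mol above the reactant at its lowest located minimum, in electronic energy at B3LYP/6-31G(d)//B3LYP-D3(BJ)/def2-SVP in the gas phase. Going from B3LYP-D3(BJ)/def2-SVP to B3LYP/6-31G(d)//B3LYP-D3(BJ)/def2-SVP, in electronic energy in the gas phase, raises the barrier, counted from the reactant at its lowest located minimum, by 2.3 kcal/mol. For the step as a whole there is a -17.9 kcal/mol reaction energy between the reactant and the product, each at its lowest located minimum, in electronic energy at B3LYP/6-31G(d)//B3LYP-D3(BJ)/def2-SVP in the gas phase.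

Now the basis set of the geometry's own level returns, with a different functional. This single point comes to a barrier of 15.9 kcal/mol above the reactant at its lowest located minimum, in electronic energy at PBE0-D3(BJ)/def2-SVP//B3LYP-D3(BJ)/def2-SVP in the gas phase. Going from B3LYP-D3(BJ)/def2-SVP to PBE0-D3(BJ)/def2-SVP//B3LYP-D3(BJ)/def2-SVP, in electronic energy in the gas phase, raises the barrier, counted from the reactant at its lowest located minimum, by 2.7 kcal/mol. With it comes a -18.1 kcal/mol reaction energy between the reactant and the product, each at its lowest located minimum, in electronic energy at PBE0-D3(BJ)/def2-SVP//B3LYP-D3(BJ)/def2-SVP in the gas phase.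

Two levels remain, and they share one basis set. What do they give? The first of them yields a barrier of 24.7 kcal/mol above the reactant at its lowest located minimum, in electronic energy at M06-2X/6-311+G(d,p)//B3LYP-D3(BJ)/def2-SVP in the gas phase. Going from B3LYP-D3(BJ)/def2-SVP to M06-2X/6-311+G(d,p)//B3LYP-D3(BJ)/def2-SVP, in electronic energy in the gas phase, raises the barrier, counted from the reactant at its lowest located minimum, by 11.5 kcal/mol. Beside it stands a -10.7 kcal/mol reaction energy between the reactant and the product, each at its lowest located minimum, in electronic energy at M06-2X/6-311+G(d,p)//B3LYP-D3(BJ)/def2-SVP in the gas phase.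

The second of them comes to a barrier of 22.8 kcal/mol above the reactant at its lowest located minimum, in electronic energy at ωB97X-D/6-311+G(d,p)//B3LYP-D3(BJ)/def2-SVP in the gas phase. For the step as a whole there is a -11.3 kcal/mol reaction energy between the reactant and the product, each at its lowest located minimum, in electronic energy at ωB97X-D/6-311+G(d,p)//B3LYP-D3(BJ)/def2-SVP in the gas phase. Going from B3LYP-D3(BJ)/def2-SVP to ωB97X-D/6-311+G(d,p)//B3LYP-D3(BJ)/def2-SVP, in electronic energy in the gas phase, raises the barrier, counted from the reactant at its lowest located minimum, by 9.6 kcal/mol.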